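In `C[C:7](=[O:1])[CH:2]=[C:5]=[O:3].C/[N:4]=[CH:9]/c1ccccc1>>C[C:7]1=[CH:2][C:5](=[O:3])[N:4](C)[C@@H:9](c2ccccc2)[O:1]1` two bonds have to be made, O1-C9 and C5-N4, and no bond is broken outright. The remaining changes are shifts of bond order inside the two partners.

What does each partner bring? The ketene carries an acetyl group: C7 holds a methyl group and the carbonyl oxygen O1, C2 bears one hydrogen, and C5 is the ketene carbon, double-bonded to both C2 and O3. The chain O1, C7, C2, C5 thus offers four atoms with a double bond at each end. The imine offers two atoms: N4 carries a methyl group, C9 carries a phenyl ring and one hydrogen, and C9-N4 is the double bond between them.

How do the two partners join? O1 at one end of the chain bonds to C9, and C5 at the other end bonds to N4. The product is a six-membered ring made of O1, C7, C2, C5, N4 and C9.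

What becomes of the double bonds? O1-C7 drops to a single bond, and C7-C2 rises to a double bond. C2-C5 drops to a single bond, and so does C9-N4. C5-O3 is drawn double on both sides of the arrow, and C5 now holds N4 as well, so that end of the chain has become an amide group. C9 now carries four different groups, and the product is drawn with one configuration there.

What stays as it was? The methyl groups on C7 and N4 and the phenyl ring on C9 take part in none of these changes.

How high is the barrier of this step?

Each number in a solvent rests on single points at the gas-phase geometries, in electronic energy at B3LYP-D3(BJ)/def2-SVP, and is set against the gas phase; the barrier is counted from the complex of the two partners; up to 0.5 kcal/mol counts as about the same.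

The calculation finds a barrier of 5.2 kcal/mol in the gas phase.

In acetonitrile the conductor-like model raises the barrier by 0.6 kcal/mol and SMD leaves it unchanged to the tenth of a kcal/mol: the second counts as about the same as in the gas phase.

In toluene the conductor-like model raises the barrier by 0.3 kcal/mol and SMD lowers it by 0.7 kcal/mol: the first counts as about the same as in the gas phase.

Acetonitrile and toluene leave the barrier about where the other does, 0.3 kcal/mol apart, both in the conductor-like model.

The charges are IAO charges.

The labelled atoms are O1, C7, C2, C5 and O3 of the ketene and N4 and C9 of the imine; at them O1-C9 and C5-N4 form, C7-C2 rises to a double bond, O1-C7, C2-C5 and C9-N4 drop to single bonds, and C5-O3 stays drawn as a double bond.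

At the transition state the labelled atoms bear about as much charge, signs aside, as at the reactant end of the path.

Of every 100 steps computed alike whose labelled atoms bear about as much charge, signs aside, at the transition state, acetonitrile in the conductor-like model lowers the barrier in 51, leaves it about the same in 33 and raises it in 16: this step is one of the 16 with the higher barrier; in SMD acetonitrile leaves this step's barrier about the same.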